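The reactant `[O:8]=[C:7]1[CH2:9]O[C@H]2C[C@@H]12` is a ketone built from two fused rings. The carbonyl carbon C7 carries the oxygen O8 and sits in a five-membered ring. On one side of C7 stands the methylene carbon C9, which bears the hydrogen H9 and is itself joined to the ring ether oxygen. On the other side of C7 stands a carbon that belongs to the fused cyclopropane. The labelled reaction is `C1[C@@H]2O[CH2:9][C:7](=[O:8])[C@H]12>>C1[C@@H]2O[C@H:9]3[O:8][C@H:7]3[C@H]12`.

What must happen to reach the product `C1[C@H]2[C@@H:7]3[O:8][C@@H:9]3O[C@@H]12`? C9-H9 breaks and C7-H9 forms, which moves the hydrogen from one carbon to its neighbour. O8-C9 forms as a new bond, and O8, C7 and C9 then make up a three-membered ring. O8-C7 drops to a single bond. The reacting atoms H9, C7, O8 and C9 form a ring of four atoms at the transition state.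

What would one expect from the structures alone? The forecaster reasoned that a strong carbon-oxygen double bond is given up for a small oxygen ring, so the product should lie above the reactant and the transition state should be late. The ether oxygen on C9 and the cyclopropane next to C7 were thought to take up some of the charge that the moving hydrogen would build. The forecaster judged that this help would leave the cost of the step large. On the sequence, the forecaster pictured the hydrogen starting to bridge the two carbons, and it reasoned that O8 would bend toward C9 only then. Since both motions would be coupled through the same shift of charge, the forecaster expected no resting place between them.

Two conventions are needed for the path. On energies, what follows is electronic energy at B3LYP-D3(BJ)/def2-SVP in the gas phase wherever nothing else is named, with each barrier counted from the minimum at the reactant end of the path. On the bonds, by bond order is meant the Wiberg bond order in the IAO basis, by charge the IAO charge.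

Where does the top of the path lie, and where does the hydrogen stand there? The look goes to H9 between its two carbons and to the distance from O8 to C9: at 30% of the stretch of the path in which the bonds change the electronic energy at B3LYP-D3(BJ)/def2-SVP in the gas phase is 69.3 kcal/mol above the minimum at the reactant end of the path, with C7-H9 at 1.19 Å (bond order 0.73), O8-C9 at 2.42 Å (0.28), C9-H9 at 1.94 Å (0.11).

How high is that top? The path's own level yields a barrier in electronic energy above the minimum at the reactant end of the path at B3LYP-D3(BJ)/def2-SVP in the gas phase that comes to 69.3 kcal/mol. A single-point energy on the same geometry returns a barrier in electronic energy above the minimum at the reactant end of the path at ωB97M-V/def2-TZVP//B3LYP-D3(BJ)/def2-SVP in the gas phase that comes to 69.1 kcal/mol. On the height, the blind forecast of 78.0 kcal/mol for the barrier in electronic energy above the minimum at the reactant end of the path at B3LYP-D3(BJ)/def2-SVP in the gas phase lies 8.7 kcal/mol over the calculated value.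

How is the position of this saddle point to be called? The blind forecast that the transition state would be late holds: judged by how far the bond changes have come, the transition state is late.

In which sequence do the bonds change? For the two bonds to hydrogen, along the path C9-H9 and C7-H9 change together. Regarding the oxygen, along the path O8-C9 lags behind C9-H9. The blind forecast that C7-H9 would change before O8-C9 along the path holds: along the path C7-H9 changes before O8-C9.

Does the path pause anywhere between the hydrogen's move and the ring closure? As to its shape, the forecast that the path would run in one stage holds: along the path the bonds change in one stage.

What remains to look at is the product end, where the oxygen closes on C9: at 99% of the stretch of the path in which the bonds change the electronic energy at B3LYP-D3(BJ)/def2-SVP in the gas phase is 33.1 kcal/mol above the minimum at the reactant end of the path, with C7-H9 at 1.10 Å (bond order 0.92), O8-C9 at 1.61 Å (0.80), C9-H9 at 2.26 Å (0.01).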